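Which bonds change in the step `Brc1ccc(C[C:1]#[CH:8])cc1.C[B:6](Cl)[Cl:9]>>C[B:6](Cl)/[C:1](Cc1ccc(Br)cc1)=[CH:8]\[Cl:9]`, and how high is its barrier? C8 is the terminal carbon of the alkyne and bears one hydrogen. C1, its partner in the triple bond, bears a methylene group, and that methylene links it to a benzene ring with a bromine atom para to the link. The second molecule has a three-coordinate boron, B6, which bears a methyl group and two chlorine atoms, one of them Cl9. Neither molecule carries a formal charge. As drawn, from left to right, this step is a haloboration of an alkyne, boron and the halogen adding to one side over four centres. Two bonds form and one breaks. C1-B6 forms, so C1 now bears boron beside its methylene group. C8-Cl9 forms, so C8 bears chlorine beside its hydrogen. B6-Cl9 breaks, and B6 ends up bonded to C1, the methyl group and one chlorine atom. C1-C8, a triple bond in the alkyne, is a double bond in the product, with B6 and Cl9 drawn cis across it. Geometries from B3LYP-D3(BJ)/def2-SVP; on them electronic energies in the gas phase, barriers from the separated molecules. At M06-2X/def2-TZVP this step's barrier is 20.3 kcal/mol, at ωB97M-V/def2-TZVP 18.2 kcal/mol: a move by -2.1 kcal/mol. Among the 53 steps of its class computed alike the median move is -2.4 kcal/mol; between -3.1 kcal/mol and -1.9 kcal/mol lie eight of ten: this step lies inside that span. For a next step of this class computed alike, add the class's median to its barrier at M06-2X/def2-TZVP and allow 0.7 kcal/mol either way for the barrier at ωB97M-V/def2-TZVP: eight of ten or more of the counted steps lay inside. With nothing added this step's barriers at M06-2X/def2-TZVP and at ωB97M-V/def2-TZVP lie 2.1 kcal/mol apart; the sum with the median, 17.9 kcal/mol, is 0.3 kcal/mol off, within the allowance. This step belongs to the 53 steps counted.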